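Start with the groups on the reacting atoms in `C[C:6]#[N+:4][C-:2](c1ccoc1)[CH:9]=[CH2:1]>>C[C:6]1=[N:4][C:2](c2ccoc2)=[CH:9][CH2:1]1`: C6 carries a methyl group, and C2 carries both the vinyl group C9-C1 and a furan ring, joined through a ring carbon that is one atom removed from the ring oxygen. The step drawn here, read from left to right, is a 1,5-electrocyclisation of a C-vinyl nitrile ylide.

The reacting atoms make an open chain of five, in the order C1, C9, C2, N4, C6. The reactant's formal charges sit side by side in the middle of that chain: plus on N4, minus on C2. N4 has just two neighbours, C6 and C2. C2 has three: N4, C9 and the furan carbon. C9 bears one hydrogen and C1 bears two, and C1 has no other heavy neighbour. The two ends of the chain are C1 and C6, and those are the atoms that join.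

One bond forms, C6-C1, and it closes the ring. C9-C1 drops to a single bond. C2-C9 rises to a double bond. C6-N4 is drawn as a triple bond in the reactant and as a double bond in the product. C2-N4 is drawn as a single bond on both sides. None of the bonds in the furan ring changes.

What is new in the product, `C[C:6]1=[N:4][C:2](c2ccoc2)=[CH:9][CH2:1]1`, is a five-membered ring of four carbons and one nitrogen, with two double bonds in the ring and no formal charge. C1 is now a ring methylene, and the methyl group and the furan ring both stand on the new ring.

Electronic energies in the gas phase, barriers from the reactant at its lowest located minimum; both levels on geometries from B3LYP-D3(BJ)/def2-SVP. The barrier of this step: 11.8 kcal/mol at B3LYP-D3(BJ)/def2-SVP; 11.1 kcal/mol at B3LYP-D3(BJ)/def2-TZVP; the move, -0.7 kcal/mol. Of its class 65 steps are computed alike: for them that move has a median of -0.7 kcal/mol, and eight of ten lie between -1.2 kcal/mol and -0.5 kcal/mol: this step lies inside that span. The barrier at B3LYP-D3(BJ)/def2-SVP with the class's median added came within 0.5 kcal/mol of the barrier at B3LYP-D3(BJ)/def2-TZVP in eight of ten or more of these steps: allow for as much on a next step of the class. For this step too the sum came within the allowance: 11.1 kcal/mol, 0.0 kcal/mol from its barrier at B3LYP-D3(BJ)/def2-TZVP; taken as it is, the barrier at B3LYP-D3(BJ)/def2-SVP misses that at B3LYP-D3(BJ)/def2-TZVP by 0.7 kcal/mol; this step is one of the 65 steps counted.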